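`COC(OC)/[C:7](=[CH:2]/[N-:9][N+:10]#[C:6]C)[CH3:4]`

The question is what barrier this step has in two kinds of calculation on one set of geometries, where it stands among the steps of its class, and what that says for a next step of the class. C7 bears a methyl group, C4, and a dimethoxymethyl group, and its double bond runs to C2, which holds one hydrogen and N9. N9 carries the formal negative charge and N10 the formal positive charge. C6, triple-bonded to N10, bears a methyl group of its own. The reaction as drawn is `COC(OC)/[C:7](=[CH:2]/[N-:9][N+:10]#[C:6]C)[CH3:4]>>COC(OC)[C:7](/[CH:2]=[N:9]\[N:10]=[CH:6]\C)=[CH2:4]`. The step drawn here, read from left to right, is a [1,6] shift of hydrogen from a methyl group, cis to the dipole on the far carbon of the vinyl group, to the nitrile carbon of an N-vinyl nitrile imine, giving an azine. This shift is one of two rival steps of this nitrile imine, and this calculation does not show it to beat the other, ring closure to a 4H-pyrazole. H4 starts as one of the three hydrogens on C4 and ends on C6: H4-C4 breaks and H4-C6 forms. C4-C7 rises to a double bond, C7-C2 drops to a single bond, C2-N9 rises to a double bond, and N10-C6 drops to a double bond. The product has no formal charges, C4 is now a methylene end, and C6 bears the former H4 beside its methyl group. On geometries from B3LYP-D3(BJ)/def2-SVP throughout: electronic energies in the gas phase, with barriers from the reactant at its lowest located minimum. This step's barrier is 24.3 kcal/mol at B3LYP-D3(BJ)/def2-SVP and 25.4 kcal/mol at B3LYP-D3(BJ)/def2-TZVP: it moves by +1.1 kcal/mol. The median move among 99 steps of its class computed alike is +0.5 kcal/mol; eight of ten of those steps lie between +0.3 kcal/mol and +1.0 kcal/mol: this step lies over the upper end of that span. In the median the class hardly moves, by +0.5 kcal/mol: what matters is the allowance; the B3LYP-D3(BJ)/def2-TZVP barrier of a next step computed alike is estimated from its B3LYP-D3(BJ)/def2-SVP barrier by adding the class's median, and 0.5 kcal/mol is the allowance: in the class itself that held for eight of ten or more of the steps. This step's own barriers, 24.3 kcal/mol at B3LYP-D3(BJ)/def2-SVP and 25.4 kcal/mol at B3LYP-D3(BJ)/def2-TZVP, differ by 1.1 kcal/mol; once the median is added the distance is 0.6 kcal/mol (the sum: 24.8 kcal/mol): outside the allowance. The 99 steps counted include this step.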